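`C[S@@:9]([S:8][CH3:5])=[O:6]>>[CH2:5]=[S:8].C[S:9][OH:6]`

`N#C[S@:9]([S:8][CH3:5])=[O:6]>>[CH2:5]=[S:8].N#C[S:9][OH:6]`

Taken from left to right as drawn, the one reaction is a syn elimination of a thiosulfinate over five centres, giving a thiocarbonyl compound and a sulfenic acid and so is the other.

The methyl member and the cyano member share the same five reacting atoms, H5, C5, S8, S9 and O6, and the same bond changes among them. On the left of each stands one molecule: S9 is bonded to S8 and doubly to O6, and S8 is bonded to C5, which bears H5. On the right stand two molecules: the thiocarbonyl compound, made of C5 and S8 with their hydrogens, and the sulfenic acid, with O6 on S9 and the former H5 on O6. The H5-O6 bond forms. The H5-C5 and S8-S9 bonds break. C5-S8 rises to a double bond, and S9-O6 drops to a single bond. One group differs: the methyl member has a methyl group on S9, the cyano member a cyano group. On both sides that group sits directly on S9, an atom whose bonds change.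

Lower means further towards the negative; at 1.0 kcal/mol or less apart, two reaction energies are too close to call; the structures of reactants and products were optimised once, in the gas phase, and both media use them; neither the kind of energy nor the level changes: each number is an electronic reaction energy at B3LYP-D3(BJ)/def2-SVP; right-hand side less left-hand side, taken between the separate, relaxed molecules of the two sides: that is either member's reaction energy.

In the gas phase the methyl member shows a reaction energy of 21.3 kcal/mol, the cyano member one of 10.8 kcal/mol; the difference comes to 10.5 kcal/mol, and the lower value belongs to the cyano member.

Taken in a conductor-like polarizable continuum model of acetonitrile, the reaction energy is 19.9 kcal/mol in the methyl member's case and 7.4 kcal/mol in the cyano member's: the cyano member is lower in reaction energy by 12.5 kcal/mol.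

The difference, the cyano member's reaction energy less the methyl member's, is itself a reaction energy: that of a formal exchange, the cyano member's reaction run forwards and the methyl member's run backwards.

Between the gas phase and the conductor-like model of acetonitrile the shifts in reaction energy are -1.4 kcal/mol for the methyl member, -3.4 kcal/mol for the cyano member; with its sign, the difference is -10.5 kcal/mol before and -12.5 kcal/mol after the change, 2.0 kcal/mol apart.

Within the class (64 counted pairs from 51 reactions), a reaction energy shifts by 2.3 kcal/mol in the median, a difference by 0.5 kcal/mol (sizes only); eight in ten differences change by 1.2 kcal/mol at most; a lower member can be named in the gas phase in 52 pairs: in the conductor-like model of acetonitrile the same member is lower in 47, the other in none, and the call is too close in 5; this pair was itself counted.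

If the pair is a new one of this class, carry the difference in the gas phase over unchanged; eight times out of ten the difference in the conductor-like model of acetonitrile lies within 1.2 kcal/mol of that; in 47 of the 52 ranked pairs the lower member stays the same; for a single reaction energy the median shift is 2.3 kcal/mol, two times the difference's 0.5 kcal/mol or more; what is measured is the change of medium, not the error of the continuum model.

The rule, applied to this pair, misses by 2.0 kcal/mol, outside the 1.2 kcal/mol allowed; the cyano member stays the lower member, in the gas phase and in the conductor-like model of acetonitrile.

How often such an estimate holds was counted on some computed cases of the class; for further cases it may hold less often.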